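What did the forecaster have to go on? It had the drawn reactant `[H]/[N:8]=[N:6]\[C:4](N)(N)[NH2:3]`, the three drawn products `[NH:3]=[C:4](N)N`, `[H][H]` and `[N:8]#[N:6]`, the list of bonds that change, and the method. It had no geometry, no energy and no bond order. The drawing says this: C4 bears three amino groups and a diazene unit attached through N6. H3 sits on N3, H8 on N8. In the step, N3-H3 breaks, N8-H8 breaks, C4-N6 breaks, and H3-H8 forms. The atoms H3, N3, C4, N6, N8 and H8 close a ring of six at the saddle point.

From that alone the forecaster reasoned toward four commitments. The forecaster pictured both hydrogens being handed to one another while dinitrogen departs. It reasoned that the driving force should be very great, since the products would be unusually stable. The two remaining amino groups were expected to feed electron density toward C4 as the leaving group departs, which should bring the barrier down. That great release of energy should pull the saddle point toward the reactant side. Yet the forecaster argued that a cyclic transfer of two hydrogens would demand considerable motion of both before the electrons could flow. So it expected N3-H3 to be moderately stretched and H3-H8 to be still clearly longer than in free dihydrogen. The forecaster judged that bond making and bond breaking would both have come some way, and it guessed a central transition state.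

What has to be known to test this? The geometry comes before anything else. How long is the new bond between the hydrogens at the saddle point? The optimised structure has H3-H8 measuring 1.25 Å at the transition state, against H3-H8 measuring 0.77 Å at the product end of the path. The blind forecast of 1.10 Å for H3-H8 at the transition state came out 0.15 Å too short, which counts as a hit.

How much has the amino hydrogen moved away from its nitrogen? The path starts with N3-H3 measuring 1.01 Å at the reactant end of the path, and the saddle point shows N3-H3 measuring 1.11 Å at the transition state. On this bond, the forecast of 1.32 Å for N3-H3 came out 0.21 Å too long.

The other two breaking bonds complete the ring. The calculation finds C4-N6 measuring 1.54 Å at the reactant end of the path and N8-H8 measuring 1.06 Å. At the top of the path these become C4-N6 measuring 2.14 Å at the transition state and N8-H8 measuring 1.35 Å.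

Lengths of unlike bonds are awkward to set side by side, and a common scale is needed. For what comes next, bond orders are Wiberg bond orders in the IAO basis and charges are IAO charges, at B3LYP-D3(BJ)/def2-SVP. On that scale, C4-N6 has covered 64% of the way to its product bond order at the transition state, and N8-H8 has covered 38% of the way to its product bond order. For the two bonds of H3, N3-H3 has covered 25% of the way to its product bond order, and H3-H8 has covered 18% of the way to its product bond order. On average the four forming and breaking bonds stand at 36% of their change in bond order. Where on the path does that put the saddle point? The blind forecast that the transition state would be central does not hold: the saddle point is early.

There remains the height of the climb, and an energy needs its convention stated: barriers are counted from the minimum at the reactant end of the path; unless something else is named they are given in electronic energy, in the gas phase, at ωB97M-V/def2-TZVP//B3LYP-D3(BJ)/def2-SVP. The ends of the path are separated by a reaction energy of -37.4 kcal/mol in electronic energy between the minima at the two ends of the path at ωB97M-V/def2-TZVP//B3LYP-D3(BJ)/def2-SVP in the gas phase. The step has a barrier in electronic energy above the minimum at the reactant end of the path at ωB97M-V/def2-TZVP//B3LYP-D3(BJ)/def2-SVP in the gas phase that comes to 29.4 kcal/mol. As to that figure, the blind forecast of 30.0 kcal/mol for the barrier in electronic energy above the minimum at the reactant end of the path at ωB97M-V/def2-TZVP//B3LYP-D3(BJ)/def2-SVP in the gas phase came out 0.6 kcal/mol too high, which counts as a hit.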